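`c1cc([C@H:4]2[N:5]=[CH:2][CH2:9]2)ccn1`

Which bonds among C4, N5, C2 and C9 are made and broken in `c1cc([C@H:4]2[N:5]=[CH:2][CH2:9]2)ccn1>>c1cc(/[CH:4]=[N:5]/[CH:2]=[CH2:9])ccn1`, and what barrier does the calculation give for the step? The step drawn here, read from left to right, is a four-electron ring opening of a 1-azetine.

C9-C4 breaks. Three further bonds change their order as drawn: C9-C2 rises to a double bond, N5-C4 rises to a double bond, and C2-N5 drops to a single bond. No new bond joins two atoms that are apart in the reactant, and no hydrogen changes its carbon.

The reactant is a neutral four-membered ring of three carbons and one nitrogen, closed in the sequence C4, N5, C2, C9. Its one double bond within the ring lies between C2 and N5. C4 is the saturated ring carbon bound to nitrogen: it bears one hydrogen and a pyridine ring, attached through the ring carbon opposite the pyridine nitrogen. Its four different neighbours make C4 a stereocentre, drawn with a defined configuration. C2 bears one hydrogen. C9 is a methylene group bearing two hydrogens, and it links C2 to C4. N5 bears neither hydrogen nor substituent. None of the bonds of the pyridine ring stands among those that change.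

The product is an open chain with a new double bond on each side of N5. C4 is now a doubly bound carbon bearing the pyridine ring and one hydrogen, and it is no longer a stereocentre; C9 is a terminal methylene end; the pyridine ring and C2 lie on opposite sides of the N5-C4 double bond, as drawn.

On geometries from B3LYP-D3(BJ)/def2-SVP throughout: electronic energies in the gas phase, with barriers from the reactant at its lowest located minimum. The barrier of this step: 27.0 kcal/mol at B3LYP-D3(BJ)/def2-SVP; 31.1 kcal/mol at ωB97M-V/def2-TZVP; the move, +4.1 kcal/mol. That move has a median of +3.7 kcal/mol in its class (328 steps computed alike) and runs from +2.7 kcal/mol to +5.3 kcal/mol in eight of ten: this step lies inside that span. Add the class's median to a barrier at B3LYP-D3(BJ)/def2-SVP: in eight of ten or more of these steps the sum lay within 1.6 kcal/mol of the barrier at ωB97M-V/def2-TZVP; on a next step of the class allow for as much. For this step the sum is 30.7 kcal/mol and the barrier at ωB97M-V/def2-TZVP 31.1 kcal/mol: 0.4 kcal/mol apart, within the allowance.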